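`C/[N:9]=[N+:7](\C)[N-:6]C1CCC1.FC(F)(F)[C:3]#[CH:1]`

Which bonds have to be made between N9, N6, C3 and C1, and which bonds lose order, in `C/[N:9]=[N+:7](\C)[N-:6]C1CCC1.FC(F)(F)[C:3]#[CH:1]>>C[N:9]1[N:7](C)[N:6](C2CCC2)[CH:1]=[C:3]1C(F)(F)F`?

The step drawn here, read from left to right, is a 1,3-dipolar cycloaddition of an azimine to an alkyne.

Two bonds form: N9-C3 and N6-C1. N9-N7 drops to a single bond, and C3-C1 drops to a double bond.

What does the azimine bring to these changes? Its reacting part is a chain of three nitrogens: N9, N7 and N6. N9 carries a methyl group and is joined to N7 by a double bond. N7, the central atom, carries a second methyl group and the formal positive charge, and a single bond joins it to N6. N6 carries the formal negative charge and a cyclobutyl group, a ring of four carbons.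

What does the alkyne bring? Its two reacting atoms, C3 and C1, are joined by a triple bond. C3 carries a trifluoromethyl group, and C1 carries one hydrogen.

Which end of the chain meets which carbon? The methyl-bearing end, N9, bonds to C3, the carbon with the trifluoromethyl group. The cyclobutyl-bearing end, N6, bonds to C1, the carbon with the hydrogen.

What shape do the reacting atoms take at the saddle point? There, N9, N7, N6, C1 and C3 form a ring of five atoms.

What is new in the product? A ring now runs through the three nitrogens and the two former alkyne carbons, with C3-C1 as its one double bond. Each reacting atom keeps the group it carried, and the product is drawn neutral.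

Both barriers count from the separated molecules, at B3LYP-D3(BJ)/def2-SVP in the gas phase, with geometries and harmonic frequencies of that level; in this class two molecules meet at the saddle point. Vibrations keep half a quantum each even at absolute zero: the zero-point energy; its change on the way to the saddle point goes into the barrier. 6.1 kcal/mol in electronic energy, 7.2 kcal/mol with zero-point energy: a correction of +1.1 kcal/mol. Over 338 counted reactions of the class: a median of +1.0 kcal/mol, +0.7 kcal/mol to +1.3 kcal/mol for four in five. A margin of 0.3 kcal/mol around the electronic barrier plus 1.0 kcal/mol took in at least four in five of these reactions: keep it for a further reaction. Here: 7.1 kcal/mol by the sum, 7.2 kcal/mol by the calculation: 0.1 kcal/mol apart, inside the margin.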